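I start at the reactant end, with every bond still as drawn. One molecule is `N=[C:9]=[N+:6]=[CH-:1]`. It is a short chain. C1 is the terminal carbon and carries a formal negative charge. N6 is next and carries the formal positive charge. C9 comes after N6 and is also bound to the outer nitrogen, which bears a hydrogen. The other molecule is `C=[CH2:5]`, plain ethene. I pick out one of its carbons, C5, and one hydrogen on it, H5.

Now the product, `[H]/N=[C:9](\[N:6]=[CH2:1])[CH:5]=C`. I compare atom by atom. C9 holds a vinyl group there, attached through C5. That is a new bond, C9-C5. C1 carries the former H5 there. That is a second new bond, C1-H5. H5 has left C5, meaning that C5-H5 breaks. Two bonds form and one breaks. The formal charges on C1 and N6 are gone in the product.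

I write down what is open. How high is the barrier? Where on the path does the transition state lie? Does the carbon-carbon bond change along with the hydrogen transfer, or do they take turns? And does H5 let go of C5 as it takes hold of C1, or is there a gap between the two events?

I need conventions before I read anything. For bond orders, the bond orders are of Wiberg's kind, in the IAO basis. For energies, barriers are counted from the complex of the two partners; unless something else is named they are given in electronic energy, in the gas phase, at B3LYP-D3(BJ)/def2-SVP.

Now I walk the path. I stop at a point on the climb and look at three things: the gap between C9 and C5, the gap between C1 and H5, and the grip of C5 on H5. In the calculation, 25% into the stretch of the path in which the bonds change, the electronic energy at B3LYP-D3(BJ)/def2-SVP in the gas phase stands at 10.7 kcal/mol above the complex of the two partners; C1-H5 is 2.03 Å long (bond order 0.09), C9-C5 is 2.16 Å long (0.24), C5-H5 is 1.12 Å long (0.86).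

Next question: where is the top? According to the computed path, the transition state comes at 36% of the stretch of the path in which the bonds change. By the same measure, judged by how far the bond changes have come, the transition state is early. The top of this path stands as a barrier in electronic energy above the complex of the two partners at B3LYP-D3(BJ)/def2-SVP in the gas phase that comes to 11.3 kcal/mol. A single-point energy on the same geometries yields a barrier in electronic energy above the complex of the two partners at ωB97M-V/def2-TZVP//B3LYP-D3(BJ)/def2-SVP in the gas phase that comes to 15.7 kcal/mol.

What do the three bonds look like at that top, relative to one another? For the two new bonds, C9-C5 is further along than C1-H5 at the transition state. For the hydrogen alone, at the transition state, C5-H5 and C1-H5 are about equally far along.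

I go on past the top. The thing to watch now is H5. Where does it stand between its two carbons? I also keep an eye on the carbon-carbon contact. At my second stop, 76% into the stretch of the path in which the bonds change, the electronic energy at B3LYP-D3(BJ)/def2-SVP in the gas phase stands at 5.2 kcal/mol below the complex of the two partners; C1-H5 is 1.51 Å long (bond order 0.53), C9-C5 is 1.65 Å long (0.82), C5-H5 is 1.42 Å long (0.40).

Now the hydrogen question. The midpoints of change settle it: C5-H5 reaches half of its change at 73% of the stretch of the path in which the bonds change, and C1-H5 reaches half of its change at 74% of that stretch. In the computed sequence, along the path C5-H5 and C1-H5 change together.

Is there a pause anywhere on the way? The analysis of the path says that along the path the bonds change in one stage.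

That leaves the sequence of the carbon-carbon bond and the hydrogen transfer. For its midpoint, C9-C5 reaches half of its change at 48% of the stretch of the path in which the bonds change. As for the order of the two new bonds, along the path C9-C5 changes before C1-H5.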